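Bonds to make in `C[C:6]#[N+:2][O-:8].C1COC([C:7]#[N:3])O1>>C[c:6]1[n:2][o:8][c:7](C2OCCO2)[n:3]1`: C6-N3 and O8-C7. As drawn, neither partner loses a bond outright. C6-N2 and N3-C7 are triple bonds in the reactants and ring bonds in the product, and N2-O8 is present on both sides. In the product, C6, N2, O8, C7 and N3 make up a five-membered ring. C6 carries the methyl group, and C7 carries the other ring through its carbon between two oxygens.

As drawn, from left to right, this step is a 1,3-dipolar cycloaddition of a nitrile oxide to a cyano group.

At the saddle point the reacting atoms form a ring of five atoms. The saddle point and the minima on both sides were optimised at B3LYP-D3(BJ)/def2-SVP, and every other level here is a single point on those structures. So, for my notes, the open questions are these. How far does the barrier differ from level to level on this one set of structures? And where does each level put the reaction energy?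

Unless the sentence names something else, read every energy as electronic energy at B3LYP-D3(BJ)/def2-SVP in the gas phase and every barrier as measured from the separated molecules.

Shifts first, one level at a time. The first level differs from the geometry's own in both functional and basis set. With B3LYP-D3(BJ)/def2-SVP as the reference, M06-2X/6-31G(d)//B3LYP-D3(BJ)/def2-SVP gives a barrier, counted from the separated molecules, that is 3.1 kcal/mol higher, in electronic energy in the gas phase. The next level keeps the basis set of the geometry's own level and changes the functional. With B3LYP-D3(BJ)/def2-SVP as the reference, ωB97X-D/def2-SVP//B3LYP-D3(BJ)/def2-SVP gives a barrier, counted from the separated molecules, that is 3.3 kcal/mol higher, in electronic energy in the gas phase. The last one keeps that functional and takes a different basis set. With B3LYP-D3(BJ)/def2-SVP as the reference, ωB97X-D/6-311+G(d,p)//B3LYP-D3(BJ)/def2-SVP gives a barrier, counted from the separated molecules, that is 4.1 kcal/mol higher, in electronic energy in the gas phase.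

Now the barriers themselves, in the same order. The reference point is a barrier of 9.2 kcal/mol above the separated molecules, in electronic energy at B3LYP-D3(BJ)/def2-SVP in the gas phase. Then comes a barrier of 12.3 kcal/mol above the separated molecules, in electronic energy at M06-2X/6-31G(d)//B3LYP-D3(BJ)/def2-SVP in the gas phase. Next in my notes stands a barrier of 12.5 kcal/mol above the separated molecules, in electronic energy at ωB97X-D/def2-SVP//B3LYP-D3(BJ)/def2-SVP in the gas phase. The same saddle point also carries a barrier of 13.3 kcal/mol above the separated molecules, in electronic energy at ωB97X-D/6-311+G(d,p)//B3LYP-D3(BJ)/def2-SVP in the gas phase.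

On to the two ends of the step, the reactants `CC#[N+][O-]` and `N#CC1OCCO1` against the product `Cc1noc(C2OCCO2)n1`. The calculation has a -58.0 kcal/mol reaction energy between the separate, relaxed molecules of the two sides, in electronic energy at B3LYP-D3(BJ)/def2-SVP in the gas phase. Then comes a -64.5 kcal/mol reaction energy between the separate, relaxed molecules of the two sides, in electronic energy at M06-2X/6-31G(d)//B3LYP-D3(BJ)/def2-SVP in the gas phase. Next in my notes stands a -64.0 kcal/mol reaction energy between the separate, relaxed molecules of the two sides, in electronic energy at ωB97X-D/def2-SVP//B3LYP-D3(BJ)/def2-SVP in the gas phase. The same two ends also carry a -59.2 kcal/mol reaction energy between the separate, relaxed molecules of the two sides, in electronic energy at ωB97X-D/6-311+G(d,p)//B3LYP-D3(BJ)/def2-SVP in the gas phase.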